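Bonds to make and break, by atom label, in this step: `C1CC1[N+:3](=[CH2:6])[O-:4].[CH2:9]=[S:8]>>C1CC1[N:3]1[CH2:6][S:8][CH2:9][O:4]1`. The step drawn here, read from left to right, is a 1,3-dipolar cycloaddition of a nitrone to a thiocarbonyl group.

Two bonds to make: C6-S8 and O4-C9. The nitrone `[CH2:6]=[N+:3]([O-:4])C1CC1` is built around N3, which has a formal plus charge, a double bond to the methylene carbon C6, a single bond to O4 and a cyclopropyl ring as its third substituent. O4 carries the formal minus charge. The partner `[CH2:9]=[S:8]` is a bare thiocarbonyl: C9 is a methylene carbon double-bonded to S8, with two hydrogens as its only other substituents. C6 also has just two hydrogens. Both drawn double bonds are gone on the product side: C6-N3 drops to a single bond, and S8-C9 drops to a single bond. The product `[CH2:9]1[O:4][N:3](C2CC2)[CH2:6][S:8]1` is one neutral molecule, a five-membered ring running N3, C6, S8, C9, O4 and back to N3, with no formal charges left.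

The comparison is of electronic energies in the gas phase; reaction energies are differences between the separate, relaxed molecules of the two sides; the two levels differ in how the energy is computed, not in the structures: the geometries are those of B3LYP-D3(BJ)/def2-SVP. This step's reaction energy is -27.1 kcal/mol at B3LYP/def2-SVP and -32.7 kcal/mol at B3LYP-D3(BJ)/def2-SVP, a shift of -5.6 kcal/mol. Within the class, over 40 counted steps, shifts run from -9.8 kcal/mol to -6.5 kcal/mol in eight cases of ten, with a median of -7.9 kcal/mol; this step is among those counted and lies over that span. On a further step of the class, take 7.9 kcal/mol off the value at B3LYP/def2-SVP, and the result estimates that step's reaction energy at B3LYP-D3(BJ)/def2-SVP, usually to within 1.9 kcal/mol, as far as that span reaches from the median; the margin tells how well the one level can stand in for the other in this class, not how accurate either is. On this step: -27.1 kcal/mol less 7.9 kcal/mol gives -35.0 kcal/mol; the value computed at B3LYP-D3(BJ)/def2-SVP is -32.7 kcal/mol; the difference, 2.3 kcal/mol, is outside the margin.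

How often such an estimate holds was counted on some computed cases of the class; for further cases it may hold less often.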